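Which bonds have to be made and broken between the labelled atoms in `C=C/[CH:6]=[N+:2](/C)[O-:1].C/[CH:5]=[CH:4]/C(F)(F)F>>C=C[C@H:6]1[N:2](C)[O:1][C@H:5](C)[C@H:4]1C(F)(F)F`?

The step drawn here, read from left to right, is a 1,3-dipolar cycloaddition of a nitrone to an alkene. Two bonds form: C6-C4 and O1-C5. Nothing in the drawing breaks outright; C6-N2 drops to a single bond, and C4-C5 drops to a single bond. Now look at what sits on those atoms. In the nitrone, C6 carries one hydrogen and a vinyl group and is doubly bonded to N2. N2 carries a methyl group and the formal positive charge, and O1, singly bonded to N2, carries the formal negative charge. In the alkene, C4 bears the trifluoromethyl group and C5 bears a methyl group, drawn trans to each other across the double bond, and each of the two carbons also has one hydrogen. The product has a five-membered ring running N2, O1, C5, C4, C6, with formal charge on neither N2 nor O1. C4, C5 and C6 are each drawn as stereocentres in the product.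

Each barrier stands above the separated molecules; the structures are the gas-phase ones throughout, and a solvent model is laid on them in single-point calculations; the level is B3LYP-D3(BJ)/def2-SVP throughout, and the kind of energy is electronic. For this step a barrier of 13.9 kcal/mol in a conductor-like polarizable continuum model of acetonitrile stands beside one of 13.3 kcal/mol in the SMD (solvation model based on density) continuum model of acetonitrile; the shift with the change of model is -0.6 kcal/mol. Among the steps counted for the class, 513 in all, the median shift of the barrier is -0.6 kcal/mol; eight of ten lie between -1.0 kcal/mol and -0.1 kcal/mol; this step is one of the counted; it lies within that span. With a further step of the class in view, the class's rule gives that step's barrier in the SMD model of acetonitrile as the one in the conductor-like model of acetonitrile less 0.6 kcal/mol; the margin on that is 0.5 kcal/mol (so far does the span reach from its median); what the margin covers is the shift's spread among the counted steps, not a model's error; with 0.5 kcal/mol of margin on 0.6 kcal/mol, eight cases of ten share the sign of the shift, while its size runs from -1.0 kcal/mol to -0.1 kcal/mol. Put to this step, the rule gives 13.9 kcal/mol less 0.6 kcal/mol, or 13.3 kcal/mol: to the tenth the barrier computed in the SMD model of acetonitrile; had nothing been taken off, 0.6 kcal/mol would lie between the two.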